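`Br[C:2]#[N+:6][O-:7].CO[C:5]1=[CH:3]C(=O)CCC1`

Let us draw the ring before anything else. At the transition state the reacting atoms form a ring of five: C2, N6 and O7 from one molecule, C3 and C5 from the other. The three-atom partner is `Br[C:2]#[N+:6][O-:7]`. In it C2 carries the bromine and is triply bonded to N6, N6 holds a formal positive charge, and O7 holds the negative one. The other partner is `CO[C:5]1=[CH:3]C(=O)CCC1`, a six-membered carbon ring with a ketone. Its ring double bond runs between C5, which bears the methoxy group, and C3, which bears a hydrogen and sits next to the carbonyl carbon.

What has to happen to reach `CO[C@@:5]12CCCC(=O)[C@@H:3]1[O:7][N:6]=[C:2]2Br`? Read it off the drawing. C2-C5 forms and O7-C3 forms, and these two close the new ring onto the old one. C2-N6 drops to a double bond. C5-C3 drops to a single bond. The bromine stays on C2 and the methoxy group stays on C5, so in the product they stand on adjacent carbons of the new ring.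

Now you have the questions. How do the two new bonds stand as you walk along the path? Where on that walk is the top of the energy profile, and how high is it?

Two conventions, and then we walk. On the bookkeeping of bonds, by bond order is meant the Wiberg bond order in the IAO basis, by charge the IAO charge. On the energies, energies are given in electronic energy at B3LYP-D3(BJ)/def2-SVP in the gas phase, unless something else is named, and a barrier is counted from the complex of the two partners.

Look at the two gaps that must close, carbon to carbon on one side and oxygen to carbon on the other. In the calculation, 24% into the stretch of the path in which the bonds change, the electronic energy at B3LYP-D3(BJ)/def2-SVP in the gas phase stands at 19.0 kcal/mol above the complex of the two partners; C2-C5 is 2.28 Å long (bond order 0.21), O7-C3 is 2.37 Å long (0.15).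

Where is the summit? The path search locates it for you: the transition state lies at 34% of the stretch of the path in which the bonds change. Is that a matter of position only? You also get a verdict on the bonds, namely that judged by how far the bond changes have come, the transition state is early.

How high is it? For the path itself the computed profile has a barrier in electronic energy above the complex of the two partners at B3LYP-D3(BJ)/def2-SVP in the gas phase that comes to 20.0 kcal/mol. A single-point energy on the same geometries yields a barrier in electronic energy above the complex of the two partners at ωB97M-V/def2-TZVP//B3LYP-D3(BJ)/def2-SVP in the gas phase that comes to 23.4 kcal/mol.

Does the path pause anywhere between the two ends? Here the path has a single stage.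

What about the pace of each new bond? Take them one by one. For the carbon-carbon contact, C2-C5 reaches half of its change at 45% of the stretch of the path in which the bonds change. For the oxygen-carbon contact, O7-C3 reaches half of its change at 55% of that stretch.

Now move on toward the product end and look at the same two contacts again, with the same two quantities for each, length and bond order, and keep an eye on the energy. On that side of the summit, 74% into the stretch of the path in which the bonds change, the electronic energy at B3LYP-D3(BJ)/def2-SVP in the gas phase stands at 2.3 kcal/mol above the complex of the two partners; C2-C5 is 1.71 Å long (bond order 0.81), O7-C3 is 1.92 Å long (0.64).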